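The question asks, for the step `O[CH:2]=[CH2:1].N[CH2:5][CH:8]=O>>N[CH2:5][CH:2](O)[CH2:1][CH:8]=O`, how much its barrier depends on the kind of calculation, where the step stands in its class, and what allowance a next step of that class needs. The bonds to be made are C2-C5 and C1-C8, and the bond to be broken is C5-C8. By its class are meant the steps of two public data sets, computed anew, that share its pattern of bonds formed, broken and changed in order between the same elements.

Two molecules enter. The first, `O[CH:2]=[CH2:1]`, is vinyl alcohol, an enol: C2 carries the hydroxyl group and one hydrogen, C1 is a terminal methylene carbon, and a double bond joins the two. The second, `N[CH2:5][CH:8]=O`, is aminoacetaldehyde: C5 is a methylene carbon that carries the amino group, C8 is the aldehyde carbon with its doubly bonded oxygen and its one hydrogen, and a single bond joins the two.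

The bond to be broken is therefore the carbon-carbon single bond of the aldehyde, and the two bonds to be made use the two carbons of the enol. C5 bonds to C2, the carbon with the hydroxyl group, and C8 bonds to C1, the methylene end. C2-C1 drops to a single bond. All the bonds that change join carbon to carbon. At the saddle point the reacting atoms C1, C2, C5 and C8 form a ring of four atoms.

The product, `N[CH2:5][CH:2](O)[CH2:1][CH:8]=O`, is an open-chain amino alcohol with an aldehyde end. C2 now bears the hydroxyl group, one hydrogen, C1 and C5; C1 is a methylene carbon between C2 and C8; C5 bears the amino group and C2; C8 is still an aldehyde carbon, now bonded to C1.

Geometries from B3LYP-D3(BJ)/def2-SVP; on them electronic energies in the gas phase, barriers from the separated molecules. This step's barrier is 58.2 kcal/mol at M06-2X/def2-TZVP and 58.3 kcal/mol at ωB97M-V/def2-TZVP: it moves by +0.1 kcal/mol. The 189 steps of its class computed alike show +0.1 kcal/mol in the median for that change, eight of ten between -1.0 kcal/mol and +1.5 kcal/mol: this step lies inside that span. Between M06-2X/def2-TZVP and ωB97M-V/def2-TZVP the class's median move is small, +0.1 kcal/mol: on a next step of this class computed alike it is the allowance that counts: 1.4 kcal/mol around the barrier at M06-2X/def2-TZVP with the median added, as in eight of ten or more of these steps. For this step too the sum came within the allowance: 58.3 kcal/mol, 0.0 kcal/mol from its barrier at ωB97M-V/def2-TZVP; with nothing added the two barriers lie 0.1 kcal/mol apart; this step is one of the 189 steps counted.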